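Two small molecules stand on the left, and the groups on their reacting atoms can be read straight off the drawing: `[CH3:1][OH:6].C[C:5](C)=[N:2]C1CCCC1>>[CH2:1]=[O:6].C[CH:5](C)[NH:2]C1CCCC1`. The step drawn here, read from left to right, is an uncatalysed transfer of two hydrogens from an alcohol to an imine.

The alcohol is methanol, `[CH3:1][OH:6]`. Its carbon, C1, carries three hydrogens, one of them named H1, and the oxygen O6; it has no carbon substituent at all. O6 carries C1 and one hydrogen, H6. The imine is `C[C:5](C)=[N:2]C1CCCC1`. Its carbon, C5, carries two methyl groups and a double bond to N2, and it has no hydrogen on it. N2 carries a cyclopentyl group and has no hydrogen either. That group is joined to N2 through a ring carbon that bears one hydrogen. The ring has five carbons, and none of its bonds changes in the step. Every species drawn is neutral.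

Two bonds break and two form. H1 passes from C1 to C5: the H1-C1 bond breaks and the H1-C5 bond forms. H6 passes from O6 to N2: the O6-H6 bond breaks and the H6-N2 bond forms. C1-O6 rises to a double bond, and C5-N2 drops to a single bond.

On the right stand formaldehyde, `[CH2:1]=[O:6]`, where C1 now bears two hydrogens and O6 bears none, and the secondary amine `C[CH:5](C)[NH:2]C1CCCC1`, where C5 bears the former H1 beside its two methyl groups and N2 bears the former H6 beside the cyclopentyl group.

Electronic energies in the gas phase, barriers from the separated molecules; both levels on geometries from B3LYP-D3(BJ)/def2-SVP. 16.8 kcal/mol at B3LYP-D3(BJ)/def2-SVP, 23.1 kcal/mol at B3LYP-D3(BJ)/def2-TZVP: this step's barrier moves by +6.3 kcal/mol between the two. Its class, 76 steps computed alike, has a median of +5.8 kcal/mol for that change, with eight of ten from +5.0 kcal/mol to +6.8 kcal/mol: this step lies inside that span. Add the class's median to a barrier at B3LYP-D3(BJ)/def2-SVP: in eight of ten or more of these steps the sum lay within 1.0 kcal/mol of the barrier at B3LYP-D3(BJ)/def2-TZVP; on a next step of the class allow for as much. For this step the sum is 22.6 kcal/mol and the barrier at B3LYP-D3(BJ)/def2-TZVP 23.1 kcal/mol: 0.5 kcal/mol apart, within the allowance; without the median added the miss is 6.3 kcal/mol; this step is itself among the 76 steps counted.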